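`FC(F)(F)[C:8]([CH:1]=[C:6]=[O:2])=[O:10].CC[CH:7]=[O:3]`

A trifluoromethyl group sits on the ketone carbon C8 of `FC(F)(F)[C:8]([CH:1]=[C:6]=[O:2])=[O:10]`, and an ethyl group sits on the aldehyde carbon C7 of `CC[CH:7]=[O:3]`. The step as a whole is drawn as `FC(F)(F)[C:8]([CH:1]=[C:6]=[O:2])=[O:10].CC[CH:7]=[O:3]>>CC[C@H:7]1[O:10][C:8](C(F)(F)F)=[CH:1][C:6](=[O:2])[O:3]1`. The step drawn here, read from left to right, is a [4+2] cycloaddition of an alpha-oxoketene with a carbonyl compound to a 1,3-dioxin-4-one.

On the left stand two separate molecules. In the first, C6 is the central carbon of a ketene unit, double-bonded to O2 and to C1, and C1 carries one hydrogen and the link to C8, whose carbonyl oxygen is O10. The second is propanal, whose carbonyl group consists of C7 and O3. On the right stands one molecule, with a six-membered ring that holds two oxygen atoms. Two bonds are new on this side: O10-C7 forms between the ketone oxygen and the aldehyde carbon, and C6-O3 forms between the ketene carbon and the aldehyde oxygen. No bond is gone outright; the remaining changes in the drawing are changes of order. O10-C8 drops to a single bond, C7-O3 drops to a single bond, and C1-C6 drops to a single bond, while C8-C1 rises to a double bond. In the product, C7 bears the ethyl group and one hydrogen between O10 and O3, and it is a stereocentre, drawn in one configuration. O2 lies outside the ring as the carbonyl oxygen on C6.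

Energies, geometries and harmonic frequencies alike come from B3LYP-D3(BJ)/def2-SVP, gas phase; both reaction energies are taken between the separate, relaxed molecules of the two sides, the reactant side's energy being taken off the product side's; in this class two molecules become one; each species counts as an ideal gas at 1 atm, 298.15 K. The electronic reaction energy of this step, -32.7 kcal/mol, becomes -12.6 kcal/mol in free energy: the correction amounts to +20.1 kcal/mol. The entropy term alone comes to +16.1 kcal/mol: the product is one molecule where two moved and turned freely, and that motion is now vibration; zero-point energy and thermal enthalpy make up the other +4.0 kcal/mol of the correction. Across all classes, over 22,021 computed steps in which two molecules become one (none larger than 28 non-hydrogen atoms), around a median of +18.1 kcal/mol, four in five of the corrections lie from +16.1 kcal/mol to +19.7 kcal/mol; for a similar step of a class not counted here: add 18.1 kcal/mol to its electronic reaction energy; margin 2.0 kcal/mol. The margin is too narrow for some kinds of joining, though, whose correction is only about 15 kcal/mol. Set apart as this class, 473 counted steps show a median correction of +19.7 kcal/mol, with +18.8 kcal/mol to +20.5 kcal/mol for four in five; this step lies inside that range. On a further step of the class the estimate of the reaction energy in free energy is its electronic reaction energy plus 19.7 kcal/mol, give or take 0.9 kcal/mol, as far as that range reaches from the median; a margin here is on the correction alone, not on the reaction energy's own accuracy. On this step, by the count of molecules alone, -32.7 kcal/mol plus 18.1 kcal/mol gives -14.6 kcal/mol, 2.0 kcal/mol from the computed -12.6 kcal/mol: inside the count's margin of 2.0 kcal/mol. With the class known, -32.7 kcal/mol plus 19.7 kcal/mol comes to -13.0 kcal/mol, which leaves 0.4 kcal/mol to the computed -12.6 kcal/mol, inside the class's margin of 0.9 kcal/mol; of the two the class's rule lands nearer.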